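The ring of atoms in which the bonds change, in `[CH2:6]=[N+:9]=[N-:5].FC(F)(F)[C:4]#[N:2]>>FC(F)(F)[C:4]1=[N:2][N:5]=[N:9][CH2:6]1`, has five members at the saddle point: C6, N9, N5, N2 and C4, in that order around it. Three of them come from the diazo compound `C=[N+]=[N-]`, which is diazomethane, and two from the nitrile `N#CC(F)(F)F`, which is trifluoroacetonitrile. As drawn, from left to right, this step is a 1,3-dipolar cycloaddition of a diazo compound to a nitrile.

Going through the partners atom by atom, for later me. In the diazo compound, C6 is a methylene end and carries two hydrogens and nothing else. N9 is the central nitrogen, with the formal plus charge. N5 is the terminal nitrogen, with the formal minus charge and no substituent. In the nitrile, C4 carries the trifluoromethyl group and is triple-bonded to N2, a terminal nitrogen with no substituent. So the one substituent in this step sits on C4, and the fluorines stand on the carbon attached to C4, on none of the reacting atoms.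

Now the bond changes. Two bonds form. C6-C4 is a new bond joining the methylene carbon to the nitrile carbon, and N5-N2 is a new bond joining the two terminal nitrogens. C6-N9 drops to a single bond. C4-N2 is triple in the nitrile and double in the product. N9-N5 is drawn double on both sides. Nothing is lost outright here: every atom keeps the neighbours it started with and gains the new ones.

The product `FC(F)(F)[C:4]1=[N:2][N:5]=[N:9][CH2:6]1` is a five-membered ring with three nitrogens in a row, N2, N5 and N9. N9 is joined to C6, which is still a methylene with its two hydrogens, and C6 is joined to C4, which still holds the trifluoromethyl group and closes the ring through its double bond to N2. The product is drawn neutral, with the formal charges of the diazo compound gone.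

How far a bond has come means the share that it has made of its change in Wiberg bond order between the path's two ends; energies are electronic, at B3LYP-D3(BJ)/def2-SVP, in the gas phase, counted from the complex of the two partners. This step's barrier is 10.7 kcal/mol and its reaction energy -15.5 kcal/mol. At the saddle point C6-C4 measures 1.99 Å (bond order 0.42) and N5-N2 measures 2.45 Å (bond order 0.22). There the two forming bonds have come 31% of their way on the mean; in its class, 53 steps computed alike, the median is 33% and eight of ten lie between 28% and 37%: this step lies inside that span. Halved at the median of their reaction energies, -10.0 kcal/mol, these steps show a median of 31% at the saddle points of the more downhill half and of 36% in the other half: in this class the bonds have come less far at the saddle points of the more downhill steps; this step is of the more downhill half. Three classes, computed alike and ordered by their median reaction energies, each with that median and, behind it, the median of how far the bonds have come at its saddle points: 359 steps of the kind a 1,3-dipolar cycloaddition of an azimine to an alkyne: -50.3 kcal/mol, 30%; 165 steps of the kind a [3,3]-sigmatropic rearrangement of an allylic cyanate or thiocyanate to an isocyanate or isothiocyanate: -29.7 kcal/mol, 38%; this step's own class, 53 steps: -10.0 kcal/mol, 33%. In 55 of every 100 steps of this step's class the bond that stands in C6-C4's place is further along at the saddle point than the one in N5-N2's, in 0 the other way round; in 45 the two are level or no call can be made; for this step no call can be made. In this step's class the bonds have come within 5 points of the class's median in eight of ten or more of the steps: so much to allow for on a next step of the class; less far the more downhill that next step is.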